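The groups on the reacting atoms can be read straight off the drawing: `C/[N+:4]([CH2-:7])=[CH:9]\C#N.C[C:3](C)=[CH2:2]>>C[N:4]1[CH2:7][C:3](C)(C)[CH2:2][C@H:9]1C#N`. The step drawn here, read from left to right, is a 1,3-dipolar cycloaddition of an azomethine ylide to an alkene. The ylide `[CH2-:7]/[N+:4](C)=[CH:9]/C#N` has N4 at its centre, with a positive formal charge and a methyl group. N4 is joined to C7, a methylene carbon with a negative formal charge, and by a double bond to C9, which bears one hydrogen and a cyano group. The alkene `[CH2:2]=[C:3](C)C` is unsymmetrical: C2 is a methylene end, and C3 carries two methyl groups. Two bonds form: C9-C2 joins the methylene end of the alkene to the carbon with the cyano group, and C7-C3 joins the methylene carbon of the ylide to the carbon with the two methyl groups. C2-C3 and N4-C9 each drop to a single bond. The product `C[N:4]1[CH2:7][C:3](C)(C)[CH2:2][C@H:9]1C#N` is a neutral five-membered ring of N4, C7, C3, C2 and C9, in which C3 is a quaternary carbon and C9 is a stereocentre. The two barriers told here count from the separated molecules; in this class two molecules meet at the saddle point; all at B3LYP-D3(BJ)/def2-SVP in the gas phase, the geometries and harmonic frequencies too. At absolute zero the vibrations still hold energy, the zero-point energy; its change up to the saddle point corrects the electronic barrier. +1.7 kcal/mol: that is the correction of this step, whose barrier is 2.5 kcal/mol in electronic energy and 4.2 kcal/mol with zero-point energy. Four in five of 62 counted steps of the class show a correction from +1.2 kcal/mol to +1.8 kcal/mol, median +1.6 kcal/mol; this step's correction lies inside that range. Adding 1.6 kcal/mol to the electronic barrier of each of these steps gave the one with zero-point energy to within 0.4 kcal/mol in at least four cases in five: the margin to keep. Tried on this step: 2.5 kcal/mol and 1.6 kcal/mol add up to 4.1 kcal/mol; the calculation gives 4.2 kcal/mol: 0.1 kcal/mol off, inside the margin.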